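How high is the barrier of the step `CC(=O)O/[CH:4]=[CH:3]/[CH:6]=[CH2:9].O=C[C:1](F)=[CH2:5]>>CC(=O)O[C@H:4]1[CH:3]=[CH:6][CH2:9][C@:1](F)(C=O)[CH2:5]1` at each level of theory applied to one set of optimised structures, and how far does it shift between those levels?

The bonds to be made are C9-C1 and C4-C5. In the drawing, none of the bonds is cut completely: C1-C5 drops to a single bond, C3-C4 drops to a single bond, C9-C6 drops to a single bond, and C6-C3 rises to a double bond. The atoms C4, C3, C6 and C9 make up the four-carbon chain of `[CH2:9]=[CH:6]/[CH:3]=[CH:4]/OC(C)=O`, with the ester oxygen on C4 and a methylene end at C9. The atoms C1 and C5 are the double bond of `[CH2:5]=[C:1](F)C=O`, with fluorine and the formyl group on C1 and a methylene end at C5. The drawn product is a six-membered ring of C4, C3, C6, C9, C1 and C5, and C4 and C1 each carry four different groups there.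

As drawn, from left to right, this step is a Diels-Alder reaction.

The saddle point and the minima on both sides were optimised at B3LYP-D3(BJ)/def2-SVP in gas phase. At the saddle point the reacting atoms form a ring of six atoms, and the shape is exo, with the formyl C=O s-cis to the C1-C5 double bond. Three questions are open. How high is the barrier at the level of the optimisation? How far does it shift when the basis set alone is exchanged? How far does it shift when the functional alone is exchanged?

For the energies, here the level is B3LYP-D3(BJ)/def2-SVP in the gas phase, energies are told in electronic energy and a barrier is measured from the separated molecules, save where something else is named. The optimisation level yields a barrier of 10.4 kcal/mol above the separated molecules, in electronic energy at B3LYP-D3(BJ)/def2-SVP in the gas phase. For the whole step, the calculation arrives at a reaction energy that comes to -44.6 kcal/mol between the separate, relaxed molecules of the two sides, in electronic energy at B3LYP-D3(BJ)/def2-SVP in the gas phase.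

The basis set comes next, with the functional kept and a single point taken on the optimised structures. This single point yields a barrier of 10.0 kcal/mol above the separated molecules, in electronic energy at B3LYP-D3(BJ)/6-31G(d)//B3LYP-D3(BJ)/def2-SVP in the gas phase. For the whole step it yields a reaction energy that comes to -44.9 kcal/mol between the separate, relaxed molecules of the two sides, in electronic energy at B3LYP-D3(BJ)/6-31G(d)//B3LYP-D3(BJ)/def2-SVP in the gas phase. As for the shift, from B3LYP-D3(BJ)/def2-SVP to B3LYP-D3(BJ)/6-31G(d)//B3LYP-D3(BJ)/def2-SVP the barrier, counted from the separated molecules, moves by 0.4 kcal/mol: the two values count as about the same; both barriers are in electronic energy in the gas phase.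

Now the functional is exchanged and the original basis set returns, again as a single point on those structures. The computed value is a barrier of 14.8 kcal/mol above the separated molecules, in electronic energy at ωB97X-D/def2-SVP//B3LYP-D3(BJ)/def2-SVP in the gas phase. The whole step comes to a reaction energy that comes to -51.9 kcal/mol between the separate, relaxed molecules of the two sides, in electronic energy at ωB97X-D/def2-SVP//B3LYP-D3(BJ)/def2-SVP in the gas phase. Finally, from B3LYP-D3(BJ)/def2-SVP to ωB97X-D/def2-SVP//B3LYP-D3(BJ)/def2-SVP the barrier, counted from the separated molecules, rises by 4.4 kcal/mol; both barriers are in electronic energy in the gas phase.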